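`CC(C)/[N:2]=[C:1](\C)[N-:5][N+:6]#[C:4]c1cc(F)cc(F)c1`

The bonds C4-N2, C4-N6, C1-N2 and N5-C1 are those at issue in the reaction as drawn: `CC(C)/[N:2]=[C:1](\C)[N-:5][N+:6]#[C:4]c1cc(F)cc(F)c1>>CC(C)[n:2]1[c:1](C)[n:5][n:6][c:4]1-c1cc(F)cc(F)c1`. The step drawn here, read from left to right, is a ring closure of an N-imidoyl nitrile imine to a 4H-1,2,4-triazole. The reactant is an open chain with formal charges on two neighbouring nitrogen atoms: N5 is negative and N6 is positive. N6 is joined to C4 by a triple bond, and C4 carries a phenyl ring with a fluorine atom at each meta position. N5 is joined by a single bond to C1, and C1 bears a methyl group and a double bond to N2. N2 carries an isopropyl group. The one bond to be made is C4-N2, which links C4 at one end of the chain to N2 at the other. The drawing has no bond that breaks outright. C4-N6 drops from a triple to a double bond, C1-N2 drops to a single bond, and N5-C1 rises to a double bond. What is new in the product is a five-membered ring with no formal charge on any atom. N2 now bears three bonds within and beside that ring, to C1, to C4 and to the isopropyl group, and N5 and N6 stand in the ring with no substituent. In this class one molecule passes through the saddle point; level, geometries and harmonic frequencies: B3LYP-D3(BJ)/def2-SVP, gas phase; both barriers count from the reactant at its lowest located minimum. No vibration is ever at rest; what all of them keep at absolute zero is the zero-point energy, and its change enters the barrier. The correction of -0.4 kcal/mol carries this step's electronic barrier, 4.1 kcal/mol, to the barrier with zero-point energy, 3.7 kcal/mol. A median correction of -0.5 kcal/mol comes from 65 counted steps of the class; the range -0.6 kcal/mol to -0.4 kcal/mol covers four of five; the step told here lies at the upper end of that range. Take 0.5 kcal/mol off a further step's electronic barrier to estimate its barrier with zero-point energy; of the class's counted steps at least four in five lay within the margin, 0.1 kcal/mol. 4.1 kcal/mol less 0.5 kcal/mol leaves 3.6 kcal/mol; computed: 3.7 kcal/mol; the gap, 0.1 kcal/mol, lies inside the margin.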